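Note to self, nitrone plus alkyne, two ways to join them. Start from the drawing. The nitrone `C[C:9]1=[N+:8]([O-:3])CCC1` is a five-membered ring: C9 carries a methyl group and is double-bonded to N8, N8 has a positive formal charge and carries O3 with its negative one, and three methylene groups close the ring back to C9. The alkyne `c1coc([C:4]#[CH:5])c1` has a furan ring on C4, and C5 is the terminal carbon with its one hydrogen. The nitrone brings two reacting ends, C9 and O3, and the alkyne brings C4 and C5. Two bonds form on either path, and the paths differ only in which end pairs with which.

The substituted carbon at carbon path is drawn as `C[C:9]1=[N+:8]([O-:3])CCC1.c1coc([C:4]#[CH:5])c1>>C[C@:9]12CCC[N:8]1[O:3][CH:5]=[C:4]2c1ccco1`. Here C9-C4 forms and O3-C5 forms, giving `C[C@:9]12CCC[N:8]1[O:3][CH:5]=[C:4]2c1ccco1`, with the furan-bearing carbon bonded to C9. The substituted carbon at oxygen path is drawn as `C[C:9]1=[N+:8]([O-:3])CCC1.c1coc([C:4]#[CH:5])c1>>C[C@@:9]12CCC[N:8]1[O:3][C:4](c1ccco1)=[CH:5]2`. Here C9-C5 forms and O3-C4 forms, giving `C[C@:9]12[CH:5]=[C:4](c3ccco3)[O:3][N:8]1CCC2`, with the furan-bearing carbon bonded to O3. In each product a new five-membered ring holds C9, N8, O3 and the two alkyne carbons, fused to the old ring along C9-N8. In both products C9-N8 drops to a single bond, and C4-C5 drops from a triple to a double bond.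

What would one expect from the structures alone? The forecaster reasoned that C9 would be the touchy atom, with the methyl group and the ring already on it. It reasoned that C4 arriving at C9 would press the furan ring against the methyl group. It judged that the terminal C5 should suit C9 and that the small O3 should suit C4. The forecaster argued that the terminal carbon should also have the larger orbital coefficient toward C9. The forecaster expected that the substituted carbon at oxygen path would have the lower barrier. The forecaster reasoned that long partial bonds would temper the penalty at C9, and that the gap between the two barriers would be tempered with it.

What follows is electronic energy at ωB97M-V/def2-TZVP on geometries from B3LYP-D3(BJ)/def2-SVP in the gas phase, with each barrier counted from the separated molecules, wherever nothing else is named. The blind forecast that the substituted carbon at oxygen path would have the lower barrier does not hold: the barrier in electronic energy above the separated molecules at ωB97M-V/def2-TZVP//B3LYP-D3(BJ)/def2-SVP in the gas phase on the substituted carbon at carbon path, 11.1 kcal/mol, is lower than that on the substituted carbon at oxygen path, 14.1 kcal/mol. As for the size of the gap, the blind forecast of 2.5 kcal/mol for the gap by which the substituted carbon at oxygen path would lie below the other, both barriers taken in electronic energy above the separated molecules at ωB97M-V/def2-TZVP//B3LYP-D3(BJ)/def2-SVP in the gas phase, came out 5.5 kcal/mol too large.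

Now the geometry of each path, taken one at a time. Both saddle points have the reacting atoms C9, N8, O3, C5 and C4 in a ring of five atoms. By bond order is meant the Wiberg bond order in the IAO basis, at B3LYP-D3(BJ)/def2-SVP. Take the substituted carbon at carbon path: the optimised structure has 2.34 Å for C9-C4 and 1.95 Å for O3-C5 at the transition state of the substituted carbon at carbon path. The substituted carbon at oxygen path, for its part, has 2.10 Å for C9-C5 and 2.25 Å for O3-C4 at the transition state of the substituted carbon at oxygen path.

Time for the verdict on the two paths. In the calculation, the substituted carbon at carbon path is favoured over the substituted carbon at oxygen path, of the paths computed. Put as one number, the barrier in electronic energy above the separated molecules at ωB97M-V/def2-TZVP//B3LYP-D3(BJ)/def2-SVP in the gas phase of the substituted carbon at carbon path lies 3.0 kcal/mol below that of the substituted carbon at oxygen path.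

What sets the two saddle points apart? How far have the forming bonds come on each path? The mean share of their change in bond order that the two forming bonds have made at the transition state of the substituted carbon at oxygen path, 31%, and that at the transition state of the substituted carbon at carbon path, 32%, are about the same. Seen from the whole path, the transition state is early in both paths. And how evenly do the two forming bonds move? The synchronicity at the transition state of the substituted carbon at carbon path, 0.88, is larger than that at the transition state of the substituted carbon at oxygen path, 0.77.

Where do the two products stand? The reaction energy in electronic energy between the separate, relaxed molecules of the two sides at ωB97M-V/def2-TZVP//B3LYP-D3(BJ)/def2-SVP in the gas phase on the substituted carbon at oxygen path, -49.4 kcal/mol, and that on the substituted carbon at carbon path, -49.7 kcal/mol, are about the same.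

A closing look at the level used for the geometries: the barrier in electronic energy above the separated molecules at B3LYP-D3(BJ)/def2-SVP in the gas phase on the substituted carbon at oxygen path, 8.9 kcal/mol, is higher than that on the substituted carbon at carbon path, 6.1 kcal/mol.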